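The bonds to be made and broken are those between the labelled atoms of `N#C[C:7]1=[CH:4]C[CH:1]=[CH:6]1.C[CH:5]=[O:8]>>C[C@H:5]1[C@@H:4]2C[C@@H:1]([CH:6]=[C:7]2C#N)[O:8]1`. The step drawn here, read from left to right, is a hetero-Diels-Alder reaction of a diene with a heterodienophile. The diene `N#C[C:7]1=[CH:4]C[CH:1]=[CH:6]1` is a five-membered carbocycle: C4, C7, C6 and C1 make up its conjugated diene unit, and a methylene group closes the ring between C4 and C1. The two ends of that unit, C4 and C1, each carry one hydrogen. The cyano group sits on C7, an inner diene carbon next to C4, and the other inner carbon, C6, carries one hydrogen. The heterodienophile `C[CH:5]=[O:8]` is acetaldehyde: its carbonyl carbon C5 bears a methyl group and a hydrogen, and its carbonyl oxygen is O8. Two new bonds form, C4-C5 between carbon and carbon and C1-O8 between carbon and oxygen, each joining an end of the diene unit to an end of the carbonyl group. No bond breaks outright. Three double bonds drop to single bonds: C4-C7 and C6-C1 in the diene unit, and C5-O8 in the aldehyde. The bond between the inner carbons, C7-C6, rises to a double bond. At the transition state the reacting atoms form a ring of six atoms, and the step is endo. The product `C[C@@H:5]1[O:8][C@@H:1]2[CH:6]=[C:7](C#N)[C@H:4]1C2` is a bridged bicycle whose new six-membered ring holds one oxygen, with the methylene group as a bridge across that ring between C4 and C1. The cyano group stays on C7, now an alkene carbon, and C1, C4 and C5 are stereocentres as drawn. The geometries come from B3LYP-D3(BJ)/def2-SVP; the barriers, electronic energies in the gas phase, count from the separated molecules. From B3LYP-D3(BJ)/def2-SVP to B3LYP-D3(BJ)/def2-TZVP this step's barrier goes from 18.2 kcal/mol to 21.9 kcal/mol: by +3.7 kcal/mol. Over 638 steps of the class, computed alike, that change has a median of +3.9 kcal/mol; its middle eight tenths run from +3.0 kcal/mol to +4.9 kcal/mol: this step lies inside that span. For a next step of this class computed alike: add the class's median to the barrier at B3LYP-D3(BJ)/def2-SVP and allow for 1.0 kcal/mol: so near the sum came to the barrier at B3LYP-D3(BJ)/def2-TZVP in eight of ten or more of these steps. Held against this step: the sum, 22.1 kcal/mol, lies 0.2 kcal/mol from the barrier at B3LYP-D3(BJ)/def2-TZVP, 21.9 kcal/mol: inside the allowance.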